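Question: which bonds change in the step below, and what does its computed barrier come to? The reaction as drawn is `C/[N+:2]([CH2-:4])=[CH:7]/[C:1](C)=[O:9].c1cc([C:6]#[CH:3])co1>>C[N:2]1[CH2:4][C:6](c2ccoc2)=[CH:3][C@@H:7]1[C:1](C)=[O:9]`. The step drawn here, read from left to right, is a 1,3-dipolar cycloaddition of an azomethine ylide to an alkyne. In the ylide, the positively charged N2 carries a methyl group, the methylene end C4 with the formal negative charge, and a double bond to C7, a carbon with one hydrogen and an acetyl group, whose carbonyl carbon is C1 and whose oxygen is O9. In the alkyne, C3 is the terminal carbon with its hydrogen, and C6 carries a furan ring through one of the ring's carbons. Two bonds form: C7-C3 joins the acetyl-bearing carbon to the terminal carbon, and C4-C6 joins the methylene end to the furan-bearing carbon. The atoms N2, C4, C6, C3 and C7 make up the five-membered ring of the product. In that ring C3-C6 is a double bond where the alkyne had a triple bond, and the bond from N2 to C7 is single. N2 bears no formal charge in the product, nor does C4, and C7 is a stereocentre. Nothing was optimised in a solvent model: the gas-phase geometries are kept, and the energy in such a model is computed on them as they are; one level serves throughout, B3LYP-D3(BJ)/def2-SVP, and the energies are electronic; a barrier is counted from the separated molecules. This step's barrier is 4.0 kcal/mol in the gas phase and 6.7 kcal/mol in a conductor-like polarizable continuum model of acetonitrile; that makes a shift of +2.7 kcal/mol. Taking the 208 counted steps of the class together, the barrier shifts by a median of +2.6 kcal/mol, in eight of ten steps by +1.9 kcal/mol to +3.3 kcal/mol; this step does not belong to those counted and lies within that span. As for a further step of this class, its barrier in the gas phase plus 2.6 kcal/mol stands for the one in the conductor-like model of acetonitrile, plus or minus 0.7 kcal/mol, the farthest that the span runs from its median; such a margin leaves the continuum model's own error aside. Taking this step as the case, 4.0 kcal/mol plus 2.6 kcal/mol is 6.6 kcal/mol; in the conductor-like model of acetonitrile the calculation finds 6.7 kcal/mol, so that 0.1 kcal/mol lies between the two, inside the margin; with nothing added the gap would be 2.7 kcal/mol.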